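The two reactions, `O[N:5]=[CH2:4].CN(C)[NH:1][CH3:2]>>CN(C)[NH:1][CH2:4][N:5](O)[CH3:2]` and `N[N:5]=[CH2:4].CN(C)[NH:1][CH3:2]>>CN(C)[NH:1][CH2:4][N:5](N)[CH3:2]`, share the hydrazine partner `[CH3:2][NH:1]N(C)C` and differ only in the group on N5 of the imine-type partner: a hydroxy group in `[CH2:4]=[N:5]O`, an amino group in `[CH2:4]=[N:5]N`. As drawn, N5 is doubly bonded to the methylene carbon C4 and bears the varied group directly. In the hydrazine partner, N1 carries one hydrogen, the methyl carbon C2 and a dimethylamino group. Between the reactant and the product pictures C4-N1 forms, C2-N5 forms, C2-N1 breaks, and C4-N5 drops to a single bond. The four reacting atoms form a ring of four atoms at the transition state. The varied group therefore sits on an atom that gains a bond, and one atom away from C4.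

The forecaster reasoned that N5 acts as a nucleophile toward the methyl carbon, and that C4 acts as an electrophile toward N1. It reasoned that an amino group would donate its lone pair toward N5 and should make that atom the better nucleophile. A hydroxy group was expected to be the weaker donor, although the forecaster thought that it would leave C4 somewhat more electrophilic. The forecaster judged the methyl transfer to be the more demanding part, so it expected the nucleophilicity of N5 to count for more. The amino member was thus expected to have the lower barrier, with some gap between the two.

A convention for the energies is needed here: unless something else is named, an energy here is an electronic energy at B3LYP-D3/TZVP in the gas phase, and a barrier is counted from the separate reactants, each as the data set optimised it on its own. The energies are the RGD1 data set's own, at B3LYP-D3/TZVP; the set assigned each saddle point to its reaction with a trained classifier and reports no path followed from any of them at a DFT level; bond orders and charges are ours, at B3LYP-D3(BJ)/def2-SVP on the data set's geometries. On the ranking of the two members: the blind forecast that the amino member would have the lower barrier does not hold: the barrier in electronic energy at B3LYP-D3/TZVP in the gas phase (above the separate reactants, each as the data set optimised it on its own) for the hydroxy member, 67.7 kcal/mol, is lower than that for the amino member, 71.9 kcal/mol. For the size of the separation, the blind forecast of 3.0 kcal/mol for the gap by which the amino member would lie below the other, both barriers taken in electronic energy at B3LYP-D3/TZVP in the gas phase (above the separate reactants, each as the data set optimised it on its own), came out 7.2 kcal/mol too large. Stated from one member to the other, the barrier in electronic energy at B3LYP-D3/TZVP in the gas phase (above the separate reactants, each as the data set optimised it on its own) of the hydroxy member lies 4.2 kcal/mol below that of the amino member.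

The transition states can now be set side by side, bond by bond. The group stands on N5. The bond to ask about next is C2-N5. In the hydroxy case the optimised saddle point is such that C2-N5 at the transition state of the hydroxy member, 2.34 Å, is longer than C4-N1, 1.52 Å, and C2-N1 at the transition state of the hydroxy member, 2.10 Å, is shorter than C2-N5, 2.34 Å. For its counterpart, C4-N1 at the transition state of the amino member, 1.51 Å, is shorter than C2-N5, 2.31 Å, and C2-N5 at the transition state of the amino member, 2.31 Å, is longer than C2-N1, 2.08 Å.

How far each bond has changed rests on bond orders: the bond orders are of Wiberg's kind, in the IAO basis, at B3LYP-D3(BJ)/def2-SVP on the data set's geometries. By that measure, at the transition state of the hydroxy member, C2-N5 is less advanced than C4-N1, and C4-N1 is further along than C2-N1 at the transition state of the hydroxy member. Likewise, C4-N1 is further along than C2-N5 at the transition state of the amino member, and at the transition state of the amino member, C2-N1 is less advanced than C4-N1. As to position, the transition state is late in both members. Across the pair, the two members are about the same in the C4-N1 distance, the C2-N5 distance, the C2-N1 distance, the share of its change in bond order that C4-N1 has made, the share of its change in bond order that C2-N5 has made and the share of its change in bond order that C2-N1 has made, all at the transition state. There remains the energy of the step as a whole: the reaction energy in electronic energy at B3LYP-D3/TZVP in the gas phase (between the molecules of the two sides, each as the data set optimised it on its own) for the amino member, -10.5 kcal/mol, and that for the hydroxy member, -10.9 kcal/mol, are about the same.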